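Start with what hangs on the reacting atoms. In the diazo compound `CC(=O)[CH:6]=[N+:8]=[N-:4]`, C6 carries one hydrogen and an acetyl group, which puts a ketone carbonyl right beside the diazo carbon. N8 is the middle nitrogen of the diazo group, with the formal plus charge, and N4 is the end nitrogen, with the formal minus charge. The partner is the nitrile `COC[C:7]#[N:1]`, methoxymethyl cyanide. Its carbon C7 carries a methylene group with a methoxy group on it, and its nitrogen N1 carries nothing beyond the triple bond to C7. Drawn as one equation, the change is `CC(=O)[CH:6]=[N+:8]=[N-:4].COC[C:7]#[N:1]>>COC[C:7]1=[N:1][N:4]=[N:8][C@@H:6]1C(C)=O`. As drawn, from left to right, this step is a 1,3-dipolar cycloaddition of a diazo compound to a nitrile.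

Two bonds form, and each joins one molecule to the other. C6-C7 forms between the diazo carbon and the nitrile carbon. N4-N1 forms between the end nitrogen of the diazo group and the nitrile nitrogen. In the same step, C6-N8 drops to a single bond, and C7-N1 drops from a triple bond to a double bond. N8-N4 is drawn as a double bond on both sides of the arrow, and the two formal charges on N8 and N4 are gone from the drawing of the product. The acetyl group and the methoxymethyl group take no part in these bond changes. The product is neutral and has a new ring of five atoms: C6, C7, N1, N4 and N8. C6 is now a stereocentre that holds its hydrogen and its acetyl group, and C7 holds the methoxymethyl group.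

Both barriers are electronic energies in the gas phase, counted from the separated molecules, on geometries from B3LYP-D3(BJ)/def2-SVP. At M06-2X/def2-TZVP this step's barrier is 26.0 kcal/mol, at ωB97M-V/def2-TZVP 23.4 kcal/mol: a move by -2.6 kcal/mol. The class's own record, 44 steps computed alike: a median move of -1.7 kcal/mol, eight of ten from -2.8 kcal/mol to -1.0 kcal/mol: this step lies inside that span. A next step of this class computed alike: its barrier at M06-2X/def2-TZVP plus the class's median, give or take 1.1 kcal/mol, is what to expect at ωB97M-V/def2-TZVP: it held in eight of ten or more of these steps. For this step the sum is 24.3 kcal/mol and the barrier at ωB97M-V/def2-TZVP 23.4 kcal/mol: 0.9 kcal/mol apart, within the allowance; taken as it is, the barrier at M06-2X/def2-TZVP misses that at ωB97M-V/def2-TZVP by 2.6 kcal/mol; this step is one of the 44 steps counted.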